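The forecaster saw the drawn structures, the bonds that change, the level, the medium and what was asked, and it saw no number of the calculation. The step in front of it is `Clc1ccccc1[C:9]([CH:5]=[C:2]=[O:1])=[O:7].C[C:6]#[C:3]C>>C[c:6]1[o:7][c:9](-c2ccccc2Cl)[cH:5][c:2](=[O:1])[c:3]1C`.

The step drawn here, read from left to right, is a [4+2] cycloaddition of an alpha-oxoketene with an alkyne to a 4H-pyran-4-one.

Which atoms are involved? Partner A is `[O:1]=[C:2]=[CH:5][C:9](=[O:7])c1ccccc1Cl`, which bears O1, C2, C5, O7 and C9, and partner B is `C[C:6]#[C:3]C`, which bears C3 and C6. In partner A the ketone carbon C9 bears the chlorinated benzene ring and the oxygen O7, and C5 links C9 to the ketene carbon C2, which carries O1. Partner B is a triple bond between C6 and C3, with one methyl group on each carbon. The bonds that form are O7-C6 and C2-C3. The product holds a six-membered ring with one oxygen in it.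

How would the two new bonds compare at the transition state? The forecaster judged the ketene carbon C2 to be strongly electrophilic, and it expected the triple bond of partner B to attack there. The forecaster expected C2-C3 to be well advanced at the transition state. The forecaster thought O7 a modest nucleophile, and it thought the single methyl group on C6 would offer only mild stabilization. It expected O7-C6 to stay long at the transition state.

What would the transition state look like as a whole? The forecaster reasoned that the driving force toward the product ring would be large, so the transition state should not lie late. It reasoned that an advanced C2-C3 and a barely started O7-C6 would balance, and it concluded that the transition state would be central.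

How high should the climb be? The forecaster thought that ketenes would be reactive partners. It reasoned that an alkyne bearing only methyl groups would be a poor two-atom component. It expected the alkyne to pay energy for bending its substituents out of line. The forecaster expected a barrier from these points, counted from the complex of the two partners.

Now the calculation, beginning with the saddle point itself, which carries a single imaginary frequency of 313i cm-1. Of the stretching of the two forming bonds in the imaginary mode, C2-C3 makes up 82%.

Where does the carbon-carbon bond stand? The optimised structure has a C2-C3 distance of 1.86 Å at the transition state. The forecast of 2.05 Å for C2-C3 was 0.19 Å too long.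

And the carbon-oxygen bond? The same structure has an O7-C6 distance of 2.39 Å. The forecast of 2.50 Å for O7-C6 was 0.11 Å too long, which counts as a hit. The far end of the path has a C2-C3 distance of 1.48 Å at the product end of the path and an O7-C6 distance of 1.37 Å.

How far has each bond come? Bond orders are Wiberg bond orders in the IAO basis and charges are IAO charges, at B3LYP-D3(BJ)/def2-SVP. The saddle point has a bond order of 0.49 for C2-C3 at the transition state, next to a bond order of 0.11 for O7-C6. C2-C3 has covered 46% of the way to its product bond order, and O7-C6 has covered 10% of the way to its product bond order. On average the two forming bonds stand at 28% of their change in bond order. The blind forecast that the transition state would be central does not hold: the saddle point is early. Along the path, along the path C2-C3 changes before O7-C6, and along the path the bonds change in one stage. Elsewhere in the two partners the saddle point has a bond order of 2.29 for C6-C3 at the transition state, with a bond order of 1.24 for C9-C5 and a bond order of 1.39 for C5-C2.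

Which orbitals face each other? Partner B has the HOMO of partner B at -6.8 eV at B3LYP-D3(BJ)/def2-SVP, and partner A has the LUMO of partner A at -1.9 eV at B3LYP-D3(BJ)/def2-SVP. The gap from the HOMO of partner B to the LUMO of partner A at B3LYP-D3(BJ)/def2-SVP, 4.8 eV, is smaller than the gap from the HOMO of partner A to the LUMO of partner B at B3LYP-D3(BJ)/def2-SVP, 8.6 eV.

Where does the charge go? Partner B has given up 0.32 e of charge at the transition state, and partner A has taken up 0.32 e of charge at the transition state. Atom by atom, C2 moves from 0.51 e on C2 at the reactant end of the path to 0.39 e on C2 at the transition state. C6 moves from -0.06 e on C6 at the reactant end of the path to 0.15 e on C6 at the transition state.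

What does the change of shape cost? Unless something else is named, an energy here is an electronic energy at M06-2X/def2-TZVP on geometries from B3LYP-D3(BJ)/def2-SVP in the gas phase, and a barrier is counted from the complex of the two partners. Partner A takes 25.1 kcal/mol of electronic energy to distort partner A into its transition-state shape at B3LYP-D3(BJ)/def2-SVP in the gas phase. Partner B takes 12.8 kcal/mol of electronic energy to distort partner B into its transition-state shape at B3LYP-D3(BJ)/def2-SVP in the gas phase. Next comes an electronic interaction energy of -24.6 kcal/mol between the two distorted partners at the transition state at B3LYP-D3(BJ)/def2-SVP in the gas phase.

What remains is the energy of the whole step and the height of its climb. The step comes with a reaction energy in electronic energy between the minima at the two ends of the path at M06-2X/def2-TZVP//B3LYP-D3(BJ)/def2-SVP in the gas phase that comes to -51.2 kcal/mol. One figure for the climb is a barrier of 13.4 kcal/mol in electronic energy above the separated molecules at B3LYP-D3(BJ)/def2-SVP in the gas phase. The other figure is a barrier of 25.6 kcal/mol in electronic energy above the complex of the two partners at M06-2X/def2-TZVP//B3LYP-D3(BJ)/def2-SVP in the gas phase. The blind forecast of 27.0 kcal/mol for the barrier in electronic energy above the complex of the two partners at M06-2X/def2-TZVP//B3LYP-D3(BJ)/def2-SVP in the gas phase was 1.4 kcal/mol too high, which counts as a hit.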